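Good morning, everyone; put this reaction in front of you: `c1(scc(n1)-c1ncccc1)N(C[C@@H]1[C@@H]2CN(C[C@@H]21)C(=O)c1ccncc1)[C:8]([O:6][C:4](C)(C)[CH3:9])=[O:2]>>[CH2:9]=[C:4](C)C.[OH:2][C:8](=[O:6])N(C[C@H]1[C@@H]2[C@H]1CN(C2)C(c1ccncc1)=O)c1nc(-c2ncccc2)cs1`

On seeing these structures the forecaster reasoned that the tertiary centre C4 could carry substantial positive charge. This is a loss of isobutene from a tert-butyl carbamate. What can you read off the drawing? C4 bears three methyl carbons, one of them C9, and it is bonded to O6. O6 sits on C8, and C8 bears the double-bonded O2 and a nitrogen. O2-H9 forms, and C4-O6 and C9-H9 break.

What look would that charge give the transition state? The forecaster expected it to be strongly asynchronous and polar. C4-O6 should be well stretched before the proton is fully transferred. The whole should come close to a tert-butyl cation paired with a carbamate anion, held together by the migrating hydrogen.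

What about the rest of the molecule? The forecaster reasoned that the nitrogen on C8 would make O2 a reasonably good proton acceptor. It judged that the thiazole ring would compete for that nitrogen lone pair and would slightly weaken O2 as a base. It reasoned that the departing carbamate would then be a better leaving group, and it concluded that the two effects would roughly cancel. The pyridine rings, the amide and the bicyclic core should be remote spectators. The forecaster reasoned that in the gas phase nothing would stabilise the charge separation, and it judged the electronic barrier on that ground.

And the hydrogen? The forecaster pictured its transfer as well advanced and roughly shared at the saddle point. It reasoned that a strongly acidified, cation-like methyl group would face an anion-like acceptor, and it expected H9 to sit slightly nearer C9.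

Now, what does the calculation say? Behind energies and geometries stands OrbMol v2, which is a neural network potential. The potential was fitted to ωB97M-V/def2-TZVPD. A small network trained on like steps at the potential's target DFT level corrected the electronic energies. Throughout, numbers mean gas-phase electronic energy, measured from the minimum at the start of the path.

How high is the step? The climb comes out as a barrier of 39.2 kcal/mol. The blind guess of 40.0 kcal/mol for the barrier lay 0.8 kcal/mol too high. For the step as a whole you get an energy change of 11.3 kcal/mol, between the two end minima, the products lying together as one complex. One starting conformer underlies the barrier.

Now look at the heavy atoms. Here GFN2-xTB supplied the Wiberg bond orders. What of the bond between C4 and O6? The reactant has C4-O6 at 1.47 Å at the start of the path, and the transition state has a C4-O6 distance of 2.29 Å at the saddle point. That saddle point carries a C4-O6 bond order of 0.15. Beside it you find a C4-C9 bond order of 1.36, an O6-C8 bond order of 1.45 and a C8-O2 bond order of 1.36.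

Turn to H9. The saddle point shows a C9-H9 bond order of 0.57 and an O2-H9 bond order of 0.24. On the carbon side, the reactant has C9-H9 at 1.09 Å at the reactant end, and the transition state has a C9-H9 distance of 1.23 Å at the saddle. The forecast of 1.28 Å for C9-H9 was 0.05 Å too long. What about the oxygen side? The product has O2-H9 at 0.98 Å at the path's end, and the transition state has an O2-H9 length of 1.46 Å in the transition structure. The guess of 1.35 Å for O2-H9 came out 0.11 Å too short. The electronic energies contain no zero-point energy, while a hydrogen moves in this step.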